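From `C[C:5](=[O:6])[SiH2:1]C1CCC1>>C[C:5][O:6][SiH2:1]C1CCC1`, one bond has to be made and one has to be broken: Si1-O6 forms and Si1-C5 breaks. The step drawn here, read from left to right, is a 1,2-shift of silicon from carbon to oxygen in an acylsilane.

Start with the molecule on the left and take it one atom at a time. C5 is the carbonyl carbon. It carries a methyl group, a double bond to O6 and a single bond to Si1, and that gives it three neighbours. O6 is the carbonyl oxygen, and C5 is the one atom bonded to it. Si1 has four neighbours: C5, two hydrogens and one carbon of a cyclobutane ring. So the chain of the molecule runs from the methyl carbon through C5 and Si1 to the ring. The ring has four carbons, and it joins the silicon through one of them. The ring carbons carry no labels, and the ring is drawn the same way on both sides of the arrow. The methyl group and the two hydrogens on silicon also stand unchanged on both sides.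

A third bond changes along with the two named at the start: C5-O6 drops to a single bond. In the product, O6 is the new link between C5 and Si1, with one single bond to each. Si1 now bears O6, its two hydrogens and the ring carbon. C5 now bears the methyl group and O6, and those two bonds are all it has, which makes it a carbene carbon as drawn.

B3LYP-D3(BJ)/def2-SVP, gas phase, for energies, geometries and harmonic frequencies alike; in this class one molecule passes through the saddle point, and both barriers count from the reactant at its lowest located minimum. Added here is the change in zero-point energy, the energy that a molecule's vibrations keep even at absolute zero. The barrier goes from 36.5 kcal/mol in electronic energy to 35.6 kcal/mol with zero-point energy: by -0.9 kcal/mol. Over 81 counted reactions of the class: a median of -0.7 kcal/mol, -1.1 kcal/mol to -0.4 kcal/mol for four in five. Among these reactions a correction of -0.7 kcal/mol brought the electronic barrier to the one with zero-point energy, within a margin of 0.4 kcal/mol, in at least four cases in five. For this reaction the median correction gives 35.8 kcal/mol, the computed barrier 35.6 kcal/mol: a gap of 0.2 kcal/mol, inside the margin. On the same geometries the more reliable ωB97M-V/def2-TZVP gives this step an electronic barrier of 29.3 kcal/mol.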